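`C[S@@+]([O-])c1sc(Cl)c2c1[C:3](=[O:7])CCC2.[MnH:6]<-1<-2(<-[NH:8](CC[P:2]2(C(C)C)C(C)C)CC[P:4]1(C(C)C)C(C)C)(<-[C-]#[O+])<-[C-]#[O+]`

The ketone you ask about has C3 double-bonded to O7, and C3 is bound in a six-membered ring, to the thiophene carbon next to the one carrying a methylsulfinyl group; the same thiophene carries a chlorine. You asked what it costs to bring H6 from the metal onto C3. Here are that chlorothiophene ketone and its partner, a manganese pincer hydride: `C[S@@+]([O-])c1sc(Cl)c2c1[C:3](=[O:7])CCC2.[MnH:6]<-1<-2(<-[NH:8](CC[P:2]2(C(C)C)C(C)C)CC[P:4]1(C(C)C)C(C)C)(<-[C-]#[O+])<-[C-]#[O+]>>C[S@@+]([O-])c1sc(Cl)c2c1[C@@H:3]([O-:7])CCC2.[Mn+:6]<-1<-2(<-[P:2](C(C)C)(C(C)C)CC[NH:8]2CC[P:4]1(C(C)C)C(C)C)(<-[C-]#[O+])<-[C-]#[O+]`. The two drawn molecules lie together as one complex at the start. In the drawing an arrow marks a bond for which the ligand gives both electrons. The ligands on Mn6 at the start include two carbon monoxide ligands and an amine pincer with two diisopropylphosphino arms. H6 sits on Mn6 as well, and H8 sits on N8 of the pincer. What happens here is the shift of a hydride from a pincer complex of manganese to a carbonyl group, as far as the ion pair. In the drawing C3-H6 forms while Mn6-H6 breaks. The neural network potential OrbMol v2 produced the energies and coordinates. The complex was treated as a singlet throughout.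

The forecaster saw the structures, the type of step, the method and a remark on the start, but no number. The forecaster judged the hydride on Mn6 well activated, with the phosphine arms and the amine donor pushing electron density onto the metal, while the carbonyl ligands pulled some back and left H6 moderately hydridic. It reasoned that the chlorine and the sulfinyl group on the electron-poor thiophene made C3 a keener acceptor and helped carry the growing alkoxide, at some cost in ring conjugation lost on attack. It expected H8 to stay hydrogen-bonded to O7 throughout, steering the ketone in an outer-sphere approach, with the sulfinyl oxygen perhaps adding a weak contact. With the proton left on nitrogen, the forecaster reasoned that the step ended in a pair of opposite charges: a cationic five-coordinate metal fragment with an open site, held to the alkoxide by that hydrogen bond and by electrostatics. It judged the step uphill all the same, the metal-hydride bond being lost with no metal-oxygen bond in its place, though that attraction kept the cost of parting the charges in check. It placed the barrier only a little above this plateau, reasoning that the ion pair sat in a shallow well. It also reasoned that an uphill step implied a somewhat late saddle point, with H6 roughly midway between Mn6 and C3.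

Now the calculation. OrbMol v2 approximates ωB97M-V/def2-TZVPD, and a small network trained at this level on like steps corrected its electronic energies. Electronic energies hold no zero-point energy, while a hydrogen moves in this step. The measure is gas-phase electronic energy, from the starting form. The step passes over a 10.6 kcal/mol barrier. The barrier is counted from a single arrangement and conformer of the partners, and a lower one may exist. The guess of 13.0 kcal/mol for the barrier ended up 2.4 kcal/mol too high. The step ends 7.8 kcal/mol above its start. For the end minus the start the guess came to 9.0 kcal/mol, 1.2 kcal/mol too high. In one direction, forward or back, the barrier lies near the method's error.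

Look next at the moving hydrogen. C3-H6 is 1.60 Å at the top. On C3-H6 at the transition state the forecaster named 1.52 Å, which is 0.08 Å too short. At the top Mn6-H6 stands at 1.74 Å. The forecast of 1.77 Å for Mn6-H6 at the transition state lay 0.03 Å too long. The carbonyl group and the amine proton come next. O7-C3 is 1.25 Å at the top, and at the top O7···H8 stands at 2.16 Å. At the top N8-H8 stands at 1.02 Å. Then the pincer: at the top Mn6-N8 measures 2.13 Å, and Mn6-P2 is 2.27 Å at the top. Mn6-P4 reads 2.32 Å at the top.

Now for the finish. At the end H8 is still on N8 and holds O7, and the two ions lie together as a pair. At the end H6 still bridges to Mn6, although the drawing gives no bond. No bond lengths are given for the start and the end, as too few were checked.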